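Student: This step joins an unsaturated ketone to a cyclic enol ether; what happens to its atoms, and how high is its barrier?

Tutor: Let us begin with the groups on the reacting atoms, which can be read from the reaction as drawn: `C[C:3](=[CH2:8])[C:4](C)=[O:1].C1C[CH:5]=[CH:2]O1>>C[C:3]1=[C:4](C)[O:1][C@H:5]2CCO[C@H:2]2[CH2:8]1`. The step drawn here, read from left to right, is a hetero-Diels-Alder reaction of a heterodiene with an alkene. The first molecule, `[CH2:8]=[C:3](C)[C:4](C)=[O:1]`, is a ketone with a methyl group on its carbonyl carbon C4. Next to C4 stands C3, which carries a second methyl group and a double bond to the methylene end C8. The heterodiene is the chain O1, C4, C3, C8, with oxygen at one end and carbon at the other. The second molecule, `[CH:5]1=[CH:2]OCC1`, is a five-membered ring holding one oxygen atom and one carbon-carbon double bond, C2-C5. Each alkene carbon carries one hydrogen. C2 is bonded directly to the ring oxygen, and C5 to a ring methylene group. Two bonds form. The new bond C8-C2 joins the methylene end to the alkene carbon bearing the ring oxygen, and the new bond O1-C5 joins the carbonyl oxygen to the other alkene carbon. C3-C4 rises to a double bond, with one methyl group at each of its ends. C8-C3, C4-O1 and C2-C5 each drop to a single bond. The product, `C[C:3]1=[C:4](C)[O:1][C@H:5]2CCO[C@H:2]2[CH2:8]1`, has a new six-membered ring of O1, C4, C3, C8, C2 and C5, fused to the original five-membered ring along C2-C5. On geometries from B3LYP-D3(BJ)/def2-SVP throughout: electronic energies in the gas phase, with barriers from the separated molecules. 21.4 kcal/mol at B3LYP-D3(BJ)/def2-SVP, 29.2 kcal/mol at ωB97M-V/def2-TZVP: this step's barrier moves by +7.8 kcal/mol between the two. Over 153 steps of the class, computed alike, that change has a median of +7.1 kcal/mol; its middle eight tenths run from +6.2 kcal/mol to +8.0 kcal/mol: this step lies inside that span. The barrier at B3LYP-D3(BJ)/def2-SVP with the class's median added came within 0.9 kcal/mol of the barrier at ωB97M-V/def2-TZVP in eight of ten or more of these steps: allow for as much on a next step of the class. This step's own sum, 28.5 kcal/mol, misses its barrier at ωB97M-V/def2-TZVP by 0.7 kcal/mol: within the allowance.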